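`Cc1cc(C(C)C)c[c:1]([N:4]=[N+:8]=[N-:5])[n:3]1`

Note to self, reading the drawing step by step. Only N3-N5 has to be made in `Cc1cc(C(C)C)c[c:1]([N:4]=[N+:8]=[N-:5])[n:3]1>>Cc1cc(C(C)C)c[c:1]2[n:4][n:8][n:5][n:3]12`, and as drawn nothing has to be broken. The step drawn here, read from left to right, is an azide-tetrazole ring closure.

On the left, the six-membered ring holds N3 and its neighbour C1, and C1 carries the chain N4, N8, N5, with N5 at the free end. N8 has a formal plus charge and N5 a formal minus charge. The other carbon next to N3 bears a methyl group, and the carbon opposite N3 bears an isopropyl group. No bond to either group changes as drawn. On the left N3 has two neighbours, C1 and the methyl-bearing carbon; on the right it has a third, N5. N4 stays bonded to C1 and N8, and N8 stays bonded to N4 and N5. C1 stands between N3 and N4, so closing N3-N5 makes a ring of N3, C1, N4, N8 and N5. The right side of the drawing has a five-membered ring of four nitrogens and one carbon, fused to the six-membered ring, and it shows no formal charges.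

Two conventions for these notes. Unless something else is named, an energy here is an electronic energy at B3LYP-D3(BJ)/def2-SVP in the gas phase and a barrier is counted from the minimum at the reactant end of the path. Also, by bond order is meant the Wiberg bond order in the IAO basis.

The atoms to watch along the path are N3 and N5. Once 26% of the stretch of the path in which the bonds change lies behind, the electronic energy at B3LYP-D3(BJ)/def2-SVP in the gas phase has come to 18.0 kcal/mol above the minimum at the reactant end of the path; N3-N5 measures 2.22 Å (bond order 0.23).

Where does the transition state lie? The transition state is reached at 46% of the stretch of the path in which the bonds change. How high does the path go there? The calculation gives a barrier of 19.4 kcal/mol in electronic energy above the minimum at the reactant end of the path at B3LYP-D3(BJ)/def2-SVP in the gas phase. Beside it stands a barrier of 19.3 kcal/mol in electronic energy above the minimum at the reactant end of the path at ωB97M-V/def2-TZVP//B3LYP-D3(BJ)/def2-SVP in the gas phase. How far has the bond change come at the transition state? Judged by how far the bond change has come at the transition state, 35% (under 40% early, over 60% late), the transition state is early; the per cent of the stretch says where it lies on the way, which is another measure.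

By what point has N3-N5 made half of its change? N3-N5 has made half of its change by 60% of the stretch of the path in which the bonds change. Along the path the bonds change in one stage.

Now N3 and N5 once more. Once 96% of the stretch of the path in which the bonds change lies behind, the electronic energy at B3LYP-D3(BJ)/def2-SVP in the gas phase has come to 4.8 kcal/mol above the minimum at the reactant end of the path; N3-N5 measures 1.46 Å (bond order 1.07).

At 96% of that stretch the path is not yet at its end: the energy there lies 5.8 kcal/mol above the minimum at the product end of the path. The step comes with a reaction energy that comes to -1.0 kcal/mol in electronic energy between the minima at the two ends of the path at B3LYP-D3(BJ)/def2-SVP in the gas phase.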